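What happens to the bonds in `C[C:2]1=[CH:5][CH:8]=[C:9](C=O)[CH2:6][S:10](=O)(=O)[CH2:1]1>>C[C:2](/[CH:5]=[CH:8]\[C:9](C=O)=[CH2:6])=[CH2:1].O=[S:10]=O`, and how far does the barrier of this step depend on the kind of calculation?

Two bonds have to break, C6-S10 and C1-S10, both at S10. The step drawn here, read from left to right, is a cheletropic loss of sulfur dioxide from a 2,7-dihydrothiepine 1,1-dioxide to a hexa-1,3,5-triene whose middle double bond is cis along the chain. The reactant is a seven-membered ring of six carbons and one sulfur. S10 carries two oxygens, each drawn with a double bond, and is bonded to two methylene carbons, C1 and C6. C1 is joined to C2, which bears a methyl group and a double bond to C5. C6 is joined to C9, which bears an aldehyde group and a double bond to C8. A single bond links C5 and C8. Sulfur and its two oxygens leave as sulfur dioxide, `O=S=O`. The carbons remain as the open chain `[CH2:1]=[C:2](C)/[CH:5]=[CH:8]\[C:9](=[CH2:6])C=O`, with C1 and C6 now methylene ends. C1-C2, C5-C8 and C6-C9 each rise to a double bond, while C2-C5 and C8-C9 each drop to a single bond.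

Counted from the reactant at its lowest located minimum: electronic energies, gas phase, geometries from B3LYP-D3(BJ)/def2-SVP throughout. This step's barrier is 35.6 kcal/mol at M06-2X/def2-TZVP and 38.1 kcal/mol at ωB97M-V/def2-TZVP: it moves by +2.5 kcal/mol. The class's own record, 137 steps computed alike: a median move of +2.7 kcal/mol, eight of ten from +2.5 kcal/mol to +3.0 kcal/mol: this step lies at the lower edge of that span. Take what M06-2X/def2-TZVP gives for the barrier of a next step computed alike, add the class's median, and the result estimates the ωB97M-V/def2-TZVP barrier within an allowance of 0.3 kcal/mol: among the steps counted the allowance covered eight of ten or more. Taken as it is, this step's barrier at M06-2X/def2-TZVP misses the one at ωB97M-V/def2-TZVP by 2.5 kcal/mol; with the median added the sum reads 38.3 kcal/mol and misses by 0.2 kcal/mol: within the allowance. This step is itself among the 137 steps counted.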